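`Cc1cccc([C:2](C)=[O+:3][BH-:7](C)C)c1`

Start with the reacting atoms and what hangs on them. C2 carries a methyl group and a benzene ring, and that ring has another methyl group of its own, meta to the ring carbon bonded to C2. B7 carries two methyl groups and H7. O3 stands between these two atoms, joined to C2 by a double bond and to B7 by a single bond. Drawn out, the step is `Cc1cccc([C:2](C)=[O+:3][BH-:7](C)C)c1>>Cc1cccc([C@@H:2](C)[O:3][B:7](C)C)c1`. As drawn, from left to right, this step is a hydride shift from boron to carbon in the Lewis adduct of a borane and a carbonyl compound.

The adduct has formal charges on two neighbouring atoms: plus on O3, minus on B7. B7 has four substituents here: its two methyl groups, H7 and O3. C2 has three neighbours: the methyl carbon, the ring carbon and O3. Comparing the two sides, H7 has to change partner, from boron to carbon: H7-C2 forms and B7-H7 breaks. In the same step, C2-O3 drops to a single bond. B7-O3 is drawn as a single bond on both sides. The bonds to the three methyl groups and to the ring stay as drawn, and the net charge is zero on both sides.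

In the product the formal charges are gone. B7 is a neutral boron with three substituents, its two methyl groups and O3, and O3 is a neutral oxygen with single bonds to B7 and C2. The new bond gives C2 its hydrogen. C2 now bears the former H7, its methyl group, the ring and O3, four different substituents, and it is drawn with one defined configuration.

Both barriers are electronic energies in the gas phase, counted from the reactant at its lowest located minimum, on geometries from B3LYP-D3(BJ)/def2-SVP. At B3LYP-D3(BJ)/def2-SVP this step's barrier is 13.2 kcal/mol, at B3LYP-D3(BJ)/def2-TZVP 13.0 kcal/mol: a move by -0.2 kcal/mol. The 120 steps of its class computed alike show -0.8 kcal/mol in the median for that change, eight of ten between -1.4 kcal/mol and -0.3 kcal/mol: this step lies over the upper end of that span. Add the class's median to a barrier at B3LYP-D3(BJ)/def2-SVP: in eight of ten or more of these steps the sum lay within 0.6 kcal/mol of the barrier at B3LYP-D3(BJ)/def2-TZVP; on a next step of the class allow for as much. For this step the sum is 12.4 kcal/mol and the barrier at B3LYP-D3(BJ)/def2-TZVP 13.0 kcal/mol: 0.6 kcal/mol apart, within the allowance; that allowance is the span's longer side: a step can lie beyond the nearer end of the span and within the allowance; without the median added the miss is 0.2 kcal/mol; this step is itself among the 120 steps counted.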